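Student: How high is the barrier for splitting the ring of `CN1NC(C)(N)CO1` into two fragments, and how close can one get to it from the drawn structures alone?

Let us begin with what the forecaster could see, and what not. It had the drawn structures, the list of bonds that change, the method and the medium. It had no energy, no length and no bond order from the calculation. The labelled reaction is `C[N:4]1[O:6][CH2:9][C:1](C)(N)[NH:8]1>>C/[N:4]=[O+:6]/[CH2-:9].C[C:1](=[NH2+])[NH-:8]`. The reactant is a saturated five-membered ring in which every atom is drawn neutral. C1 carries a methyl group and an amino group, N4 carries a methyl group, and C9 is a methylene carbon bonded to O6. Two ring bonds break, C1-C9 and N4-N8. What remains are two fragments, `[CH2-]/[O+]=N/C` and `CC([NH-])=[NH2+]`, and both are drawn with separated formal charges.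

From these structures the forecaster reasoned that the charge-separated fragments should lie high above the neutral ring, with no solvent that could stabilise them. The forecaster argued that the new pi systems would develop only once the ring bonds are largely gone. It therefore expected a transition state that looks like the products, with both breaking bonds stretched long. The forecaster thought that the amino and methyl groups on C1 would support positive character there and would push electron density toward N8, which it expected to assist the cleavage of the nitrogen-nitrogen bond. To the forecaster the weakest point was the methylene carbon, which would have to take negative charge with no group to stabilise it. The forecaster judged that this should make the barrier very high. On the lengths, it expected the carbon-carbon bond to be the more stretched of the two at the saddle point, since the carbon end should be slow in building its pi bond. The forecaster pictured the nitrogen-nitrogen bond as weaker from the outset and expected it to be mostly broken by then.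

Now to the calculation, starting with geometry. The optimised ring has a C1-C9 distance of 1.57 Å at the reactant end of the path and an N4-N8 distance of 1.40 Å. At the saddle point the carbon-carbon contact comes out as a C1-C9 distance of 2.21 Å at the transition state. For this bond, the forecast of 2.25 Å for C1-C9 is 0.04 Å longer than the calculated value and counts as a hit. The other breaking bond shows an N4-N8 distance of 2.22 Å. The forecast of 2.05 Å for N4-N8 is 0.17 Å shorter than the calculated value.

Lengths say where the atoms are; bond orders say how much bonding is left. A word on terms: by bond order is meant the Wiberg bond order in the IAO basis, by charge the IAO charge, at B3LYP-D3(BJ)/def2-SVP. Between the two breaking bonds, the bond order of C1-C9 at the transition state, 0.33, and that of N4-N8, 0.32, are about the same. The bonds inside the two fragments can be read beside them: the saddle point has a C9-O6 bond order of 1.20 at the transition state and a C1-N8 bond order of 1.53. As a course along the path, the path has a single stage. Measured against the whole change, the two breaking bonds have made 67% of their change in bond order on average at the transition state. As to the place of the saddle point along the way, the blind forecast that the transition state would be late holds: this is a late transition state.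

The charges can be followed atom by atom. The calculation has C9 with a charge of -0.06 e at the reactant end of the path and C9 with a charge of -0.13 e at the transition state. For the nitrogen of the other fragment it finds N8 with a charge of -0.31 e at the reactant end of the path and N8 with a charge of -0.45 e at the transition state.

That leaves your question about the height. The convention comes before any energy: energies are given in electronic energy at ωB97M-V/def2-TZVP//B3LYP-D3(BJ)/def2-SVP in the gas phase, unless something else is named, and a barrier is counted from the minimum at the reactant end of the path. For the step as a whole the computed result is a 46.1 kcal/mol reaction energy in electronic energy between the minima at the two ends of the path at ωB97M-V/def2-TZVP//B3LYP-D3(BJ)/def2-SVP in the gas phase. The climb to the saddle point is a 63.7 kcal/mol barrier in electronic energy above the minimum at the reactant end of the path at ωB97M-V/def2-TZVP//B3LYP-D3(BJ)/def2-SVP in the gas phase. Concerning that height, the blind forecast of 58.0 kcal/mol for the barrier in electronic energy above the minimum at the reactant end of the path at ωB97M-V/def2-TZVP//B3LYP-D3(BJ)/def2-SVP in the gas phase lies 5.7 kcal/mol under the calculated value.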